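Groups at the reacting atoms first, read off `CC/[CH:7]=[N+:8](/C)[O-:9].C[C:4]#[C:1]CC#N>>CC[C@@H:7]1[N:8](C)[O:9][C:1](CC#N)=[C:4]1C`: C7 carries an ethyl group and a hydrogen, and N8 sits between C7 and O9 and carries a methyl group. On the other partner, C4 carries a methyl group and C1 a cyanomethyl arm. As drawn, from left to right, this step is a 1,3-dipolar cycloaddition of a nitrone to an alkyne. Two bonds form, C7-C4 and O9-C1, and C7-N8 drops to a single bond. The product ring has five atoms: C7, N8, O9, C1 and C4.

The forecaster reasoned that the methyl and cyanomethyl groups would leave the alkyne unpolarised. The forecaster expected the alkyne to pay a bending cost on top of the lost nitrone conjugation, and it guessed a barrier from that. The forecaster reasoned that trading an alkyne pi bond and the nitrone carbon-nitrogen pi bond for two sigma bonds would be strongly exothermic. It assumed that a five-membered ring with one double bond would cost only a mild penalty. It guessed a reaction energy from that trade.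

Time for numbers: unless something else is named, an energy here is an electronic energy at ωB97M-V/def2-TZVP on geometries from B3LYP-D3(BJ)/def2-SVP in the gas phase and a barrier is counted from the separated molecules. The saddle point comes with a 13.3 kcal/mol barrier above the separated molecules, in electronic energy at ωB97M-V/def2-TZVP//B3LYP-D3(BJ)/def2-SVP in the gas phase. The blind forecast of 16.0 kcal/mol for the barrier in electronic energy above the separated molecules at ωB97M-V/def2-TZVP//B3LYP-D3(BJ)/def2-SVP in the gas phase was 2.7 kcal/mol too high.

Now the kinds of energy. With zero-point energy in, the calculation has a 14.4 kcal/mol barrier above the separated molecules, in electronic energy with zero-point energy at ωB97M-V/def2-TZVP//B3LYP-D3(BJ)/def2-SVP in the gas phase. The enthalpy of activation is the enthalpy of the saddle point minus that of the separated molecules: electronic energy plus zero-point and thermal terms, with entropy left out. For this step that comes to a 13.9 kcal/mol barrier above the separated molecules, in enthalpy at ωB97M-V/def2-TZVP//B3LYP-D3(BJ)/def2-SVP in the gas phase. Put against the bare figure, the barrier, counted from the separated molecules, moves by 0.6 kcal/mol when enthalpy takes the place of electronic energy at B3LYP-D3(BJ)/def2-SVP in the gas phase: the two values count as about the same. For free energy the calculation lands on a 27.8 kcal/mol barrier above the separated molecules, in free energy (harmonic, 1 atm) at ωB97M-V/def2-TZVP//B3LYP-D3(BJ)/def2-SVP in the gas phase. Note the shift here too: the barrier, counted from the separated molecules, rises by 14.5 kcal/mol when free energy (harmonic, 1 atm) takes the place of electronic energy at B3LYP-D3(BJ)/def2-SVP in the gas phase. The low-mode treatment gives a 28.1 kcal/mol barrier above the separated molecules, in free energy (low modes after Grimme, 1 atm) at ωB97M-V/def2-TZVP//B3LYP-D3(BJ)/def2-SVP in the gas phase. The other standard state gives a 25.9 kcal/mol barrier above the separated molecules, in free energy (harmonic, 1 M) at ωB97M-V/def2-TZVP//B3LYP-D3(BJ)/def2-SVP in the gas phase. Both choices at once give a 26.2 kcal/mol barrier above the separated molecules, in free energy (low modes after Grimme, 1 M) at ωB97M-V/def2-TZVP//B3LYP-D3(BJ)/def2-SVP in the gas phase.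

Next, the level of theory: one set of structures, the saddle point and the minima on both sides as optimised at B3LYP-D3(BJ)/def2-SVP, gives a barrier in electronic energy above the separated molecules in the gas phase of 8.7 kcal/mol at B3LYP-D3(BJ)/def2-SVP, 16.0 kcal/mol at B3LYP/6-31G(d), 13.2 kcal/mol at B3LYP-D3(BJ)/def2-TZVP, 11.4 kcal/mol at ωB97X-D/def2-SVP and 13.3 kcal/mol at ωB97M-V/def2-TZVP. One at a time, with B3LYP-D3(BJ)/def2-SVP as the reference, B3LYP/6-31G(d)//B3LYP-D3(BJ)/def2-SVP gives a barrier, counted from the separated molecules, that is 7.3 kcal/mol higher, in electronic energy in the gas phase. In the same way, with B3LYP-D3(BJ)/def2-SVP as the reference, B3LYP-D3(BJ)/def2-TZVP//B3LYP-D3(BJ)/def2-SVP gives a barrier, counted from the separated molecules, that is 4.5 kcal/mol higher, in electronic energy in the gas phase. Also, with B3LYP-D3(BJ)/def2-SVP as the reference, ωB97X-D/def2-SVP//B3LYP-D3(BJ)/def2-SVP gives a barrier, counted from the separated molecules, that is 2.7 kcal/mol higher, in electronic energy in the gas phase.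

Last, where the step leads. The step has a -40.9 kcal/mol reaction energy between the minima at the two ends of the path, in electronic energy at ωB97M-V/def2-TZVP//B3LYP-D3(BJ)/def2-SVP in the gas phase. The calculation also has a -37.2 kcal/mol reaction energy between the minima at the two ends of the path, in electronic energy at B3LYP-D3(BJ)/def2-SVP in the gas phase. The step shows a -50.1 kcal/mol reaction energy between the separate, relaxed molecules of the two sides, in electronic energy at ωB97M-V/def2-TZVP//B3LYP-D3(BJ)/def2-SVP in the gas phase. For the whole step, the blind forecast of -35.0 kcal/mol for the reaction energy in electronic energy between the separate, relaxed molecules of the two sides at ωB97M-V/def2-TZVP//B3LYP-D3(BJ)/def2-SVP in the gas phase was 15.1 kcal/mol too high.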